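When the propyl group of `[CH2:7]=[N+:4]([C-:1](C#N)[C:2](=[O:3])CCC)C(C)C` is exchanged for the (methoxycarbonyl)methyl group of `C=[N+]([C-](C#N)C(=O)CC(=O)OC)C(C)C`, what happens to the barrier of the ring closure?

Both reactions keep the same reacting frame, and only the group on C2 differs. C1 carries the cyano group and a formal negative charge, and it is bonded to C2 and to N4. N4 carries a formal positive charge, an isopropyl group and a double bond to the methylene carbon C7. C2 carries the carbonyl oxygen O3. The reaction as drawn for the propyl member is `CCC[C:2]([C-:1](C#N)[N+:4](C(C)C)=[CH2:7])=[O:3]>>CCC[C:2]1=[C:1](C#N)[N:4](C(C)C)[CH2:7][O:3]1`, and the other member runs the same way. C7-O3 forms in both. C1-C2 rises to a double bond, N4-C7 drops to a single bond and C2-O3 drops to a single bond. Each product holds a five-membered ring.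

The one change stands on C2. No bond to C2 forms or breaks as drawn, but C2 sits directly next to O3, one end of the new bond, and it is itself an end of C1-C2 and of C2-O3. In the (methoxycarbonyl)methyl group, a methylene carbon stands between C2 and the ester group.

Three questions are open. How high is the barrier in each member? How long is C7-O3 at each transition state? Where does each step end?

For the energies, here the level is ωB97M-V/def2-TZVP//B3LYP-D3(BJ)/def2-SVP in the gas phase, energies are told in electronic energy and a barrier is measured from the reactant at its lowest located minimum, save where something else is named. On the barrier, going from the propyl member to the (methoxycarbonyl)methyl member raises the barrier in electronic energy above the reactant at its lowest located minimum at ωB97M-V/def2-TZVP//B3LYP-D3(BJ)/def2-SVP in the gas phase by 1.1 kcal/mol, from 5.4 kcal/mol to 6.5 kcal/mol.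

Next come the two transition states. Bond orders are Wiberg bond orders in the IAO basis, at B3LYP-D3(BJ)/def2-SVP. The transition state is early in both members. O3 is bonded to C2, the atom that bears the change, and C7-O3 is the one bond drawn as new. C7-O3 at the transition state of the (methoxycarbonyl)methyl member, 1.99 Å, is shorter than that bond at the transition state of the propyl member, 2.03 Å.

Where do the two products lie against their reactants? The reaction energy in electronic energy between the reactant and the product, each at its lowest located minimum at ωB97M-V/def2-TZVP//B3LYP-D3(BJ)/def2-SVP in the gas phase for the (methoxycarbonyl)methyl member, -9.1 kcal/mol, is higher than that for the propyl member, -11.1 kcal/mol.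

And the barrier at the level of the geometries? The barrier in electronic energy above the reactant at its lowest located minimum at B3LYP-D3(BJ)/def2-SVP in the gas phase for the propyl member, 7.1 kcal/mol, and that for the (methoxycarbonyl)methyl member, 7.5 kcal/mol, are about the same.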